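`C/[CH:5]=[CH:4]\N.O=[CH:9][NH:8]O`

C4-C9 and C5-N8 have to be made and N8-C9 has to be broken in this reaction: `C/[CH:5]=[CH:4]\N.O=[CH:9][NH:8]O>>C[CH:5]([CH:4](N)[CH:9]=O)[NH:8]O`. The bonds that change in this step: a carbon-carbon bond forms, a carbon-nitrogen bond forms, a carbon-nitrogen bond breaks and a carbon-carbon double bond becomes a single bond; the members of its class, steps that start from two molecules, drawn from a public data set and recomputed here, share this pattern. For the class it counts which bonds change and which of them share an atom, nothing else in the molecules; no member has more than 10 non-hydrogen atoms.

One molecule, `C/[CH:5]=[CH:4]\N`, is a short alkene with its double bond between C4 and C5. C4 carries an amino group and one hydrogen, C5 carries a methyl group and one hydrogen, and the amino and methyl groups are drawn on the same side of the double bond. The other molecule, `O=[CH:9][NH:8]O`, is a formamide with a hydroxyl group on its nitrogen. C9 carries the carbonyl oxygen and one hydrogen, N8 carries the hydroxyl group and one hydrogen, and N8-C9 is the amide bond between them. In this one step the amide bond is lost, C9 ends up joined to C4, N8 ends up joined to C5, and C4-C5 drops to a single bond. At the saddle point C4, C5, N8 and C9 form a ring of four atoms. The product, `C[CH:5]([NH:8]O)[CH:4](N)[CH:9]=O`, is an open chain: C4 now bears an aldehyde group, with C9 as its carbon, beside the amino group, and C5 now bears the hydroxyamino group through N8 beside the methyl group.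

The geometries come from B3LYP-D3(BJ)/def2-SVP; the barriers, electronic energies in the gas phase, count from the separated molecules. Between B3LYP-D3(BJ)/def2-SVP and ωB97M-V/def2-TZVP this step's barrier moves by +3.9 kcal/mol: from 42.1 kcal/mol to 46.0 kcal/mol. In its class, 217 steps computed alike, the same change comes to +3.7 kcal/mol in the median and to between +2.1 kcal/mol and +5.5 kcal/mol in eight of ten: this step lies inside that span. For a next step of this class computed alike, add the class's median to its barrier at B3LYP-D3(BJ)/def2-SVP and allow 1.8 kcal/mol either way for the barrier at ωB97M-V/def2-TZVP: it held in eight of ten or more of these steps. Left as it stands, this step's 42.1 kcal/mol at B3LYP-D3(BJ)/def2-SVP lies 3.9 kcal/mol from its barrier at ωB97M-V/def2-TZVP; once the median is added the distance is 0.2 kcal/mol (the sum: 45.8 kcal/mol): within the allowance. This step is itself among the 217 steps counted.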